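Look at the two reactions as drawn. The hydrogen member is `[CH2:5]=[CH:9][CH:2]=[CH2:6].N#Cc1cccc([CH:3]=[O:1])c1>>N#Cc1cccc([C@@H:3]2[CH2:5][CH:9]=[CH:2][CH2:6][O:1]2)c1`, and the acetyl member is `CC(=O)/[CH:5]=[CH:9]/[CH:2]=[CH2:6].N#Cc1cccc([CH:3]=[O:1])c1>>CC(=O)[C@@H:5]1[CH:9]=[CH:2][CH2:6][O:1][C@H:3]1c1cccc(C#N)c1`. What sits on the reacting atoms? Both reactions share one aldehyde partner: C3 is its carbonyl carbon, O1 its carbonyl oxygen, and the benzene ring on C3 carries a cyano group. The diene runs C5, C9, C2, C6, with C5 and C6 as its two ends. Two bonds form, C5-C3 and C6-O1, and a ring of six atoms closes.

Now, what has been changed? One group: on C5, the hydrogen member has a hydrogen where the acetyl member has an acetyl group. C5 is an atom that gains a bond in this step, and the change sits right on it. C6, at the other end of the diene, carries the same atoms in both members.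

You have three questions to put. What happens to the barrier? What happens to C5-C3, the new bond at the carbon with the group? And what happens to C6-O1, the new bond at the other end?

Before any energy, here is the convention for this case: energies are given in electronic energy at ωB97M-V/def2-TZVP//B3LYP-D3(BJ)/def2-SVP in the gas phase and a barrier is counted from the separated molecules, unless something else is named. Each member's transition state is the exo one; the endo paths are not compared here. Now the barrier. In the calculation, going from the hydrogen member to the acetyl member lowers the barrier in electronic energy above the separated molecules at ωB97M-V/def2-TZVP//B3LYP-D3(BJ)/def2-SVP in the gas phase by 2.3 kcal/mol, from 25.9 kcal/mol to 23.6 kcal/mol.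

Turn to the transition states, and take the bond at the changed carbon. The optimised structures show that C5-C3 at the transition state of the hydrogen member, 2.12 Å, is shorter than that bond at the transition state of the acetyl member, 2.21 Å. And the bond at the other end of the diene? In the same structures, C6-O1 at the transition state of the acetyl member, 1.86 Å, is shorter than that bond at the transition state of the hydrogen member, 1.96 Å.

How far have the two bonds come? You need the scale here: the bond orders are of Wiberg's kind, in the IAO basis, at B3LYP-D3(BJ)/def2-SVP. On that scale, the mean share of their change in bond order that the two forming bonds have made at the transition state of the hydrogen member, 43%, and that at the transition state of the acetyl member, 43%, are about the same. Is either bond further along in the hydrogen member? The answer is that at the transition state of the hydrogen member, C5-C3 and C6-O1 are about equally far along. How evenly do the bonds change in each member? Computed, the synchronicity at the transition state of the hydrogen member, 0.97, is larger than that at the transition state of the acetyl member, 0.86. And where on the path do these saddle points stand? The calculation places them plainly: the transition state is central in both members.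

Where does the step end? For the products, the reaction energy in electronic energy between the separate, relaxed molecules of the two sides at ωB97M-V/def2-TZVP//B3LYP-D3(BJ)/def2-SVP in the gas phase for the acetyl member, -22.7 kcal/mol, is higher than that for the hydrogen member, -25.6 kcal/mol.

Does the C5-C3 distance go along with the barrier here?

In this pair the lower barrier in electronic energy above the separated molecules at ωB97M-V/def2-TZVP//B3LYP-D3(BJ)/def2-SVP in the gas phase goes with the longer C5-C3 distance at the transition state.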